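In `[CH2:8]=[CH2:7].O[CH:4]([OH:3])[CH3:9]>>O[CH:4]=[O:3].[CH3:8][CH2:7][CH3:9]`, which bonds have to be made and which broken, and how high is the barrier?

C8-H3 and C7-C9 have to be made, H3-O3 and C9-C4 have to be broken. Its class: steps of two public data sets, computed anew, in which bonds between the same elements form, break and change their order in the same pattern.

Let us take the molecules one at a time. One of them, `[CH2:8]=[CH2:7]`, is ethene: C7 and C8 are joined by a double bond, and each of these carbons bears two hydrogens. The other, `[CH3:9][CH:4](O)[OH:3]`, is a diol with both hydroxyl groups on one carbon. That carbon is C4. It bears O3, which carries H3; a second hydroxyl group, which takes no part in the bond changes; a hydrogen; and the methyl carbon C9 with its three hydrogens.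

Now the changes, as drawn. H3 leaves O3 and ends up on C8. The methyl group leaves C4 and ends up on C7, bonded through C9. C4-O3 rises to a double bond, and C7-C8 drops to a single bond. At the saddle point the reacting atoms form a ring of six atoms: C8, H3, O3, C4, C9 and C7.

One product, `[O:3]=[CH:4]O`, is formic acid: C4 now bears O3 as a carbonyl oxygen, along with its hydroxyl group and its hydrogen. The other, `[CH3:8][CH2:7][CH3:9]`, is propane, a chain of C8, C7 and C9, in which C7 bears two hydrogens and C8, with H3 new on it, bears three.

Electronic energies in the gas phase, barriers from the separated molecules; both levels on geometries from B3LYP-D3(BJ)/def2-SVP. +0.5 kcal/mol: by so much this step's barrier moves from M06-2X/def2-TZVP, 84.0 kcal/mol, to ωB97M-V/def2-TZVP, 84.5 kcal/mol. That move has a median of -0.3 kcal/mol in its class (68 steps computed alike) and runs from -1.1 kcal/mol to +1.4 kcal/mol in eight of ten: this step lies inside that span. The class's median move, -0.3 kcal/mol, is small: what counts on a next step of this class computed alike is the allowance: the barrier at M06-2X/def2-TZVP with the median added came within 1.7 kcal/mol of the barrier at ωB97M-V/def2-TZVP in eight of ten or more of these steps. This step's own sum, 83.7 kcal/mol, misses its barrier at ωB97M-V/def2-TZVP by 0.8 kcal/mol: within the allowance; without the median added the miss is 0.5 kcal/mol; this step is itself among the 68 steps counted.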